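In `CC[C:1]#[N+:7][CH2-:5].C[C:3]#[C:9]c1cccc(C#N)c1>>CC[C:1]1=[N:7][CH2:5][C:3](C)=[C:9]1c1cccc(C#N)c1`, you have two bonds to make, C1-C9 and C5-C3, and none to break outright. The step drawn here, read from left to right, is a 1,3-dipolar cycloaddition of a nitrile ylide to an alkyne.

What is the ylide here? Its reacting chain runs C1, N7, C5. C1 carries an ethyl group and a triple bond to N7, and N7 bears a formal positive charge. C5 is a methylene end with a formal negative charge, singly bonded to N7. And the alkyne? Its triple bond joins C3, which carries a methyl group, to C9, which carries a benzene ring. That ring has a cyano group at the position meta to the alkyne. Neither alkyne carbon bears a hydrogen, and neither does C1, while C5 bears two.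

Which atom bonds to which? C1, the ethyl-bearing end of the ylide, bonds to C9, the aryl-bearing alkyne carbon. C5, the methylene end, bonds to C3, the methyl-bearing alkyne carbon. What do you get? A five-membered ring of C1, N7, C5, C3 and C9. Both new bonds are drawn as single bonds. C9-C3, triple in the alkyne, is drawn double in the product, and the triple bond at N7 is drawn as a double bond to C1. The product carries neither formal charge.

Nothing was optimised in a solvent model: the gas-phase geometries are kept, and the energy in such a model is computed on them as they are; each barrier stands above the separated molecules; all barriers rest on electronic energies from B3LYP-D3(BJ)/def2-SVP. This step's barrier is 5.0 kcal/mol in the gas phase and 7.0 kcal/mol in a conductor-like polarizable continuum model of acetonitrile; the shift with the change of medium is +2.0 kcal/mol. Across the 305 steps counted in this class, eight of ten shifts lie from +1.1 kcal/mol to +2.6 kcal/mol, around a median of +1.8 kcal/mol; this step, itself counted, lies within that span. With a further step of the class in view, add 1.8 kcal/mol to the value in the gas phase, and the result estimates that step's barrier in the conductor-like model of acetonitrile; the margin that goes with the estimate is 0.8 kcal/mol, the farthest that the span runs from its median; what the margin covers is the shift's spread among the counted steps, not a model's error. For the step at hand, 5.0 kcal/mol plus 1.8 kcal/mol gives 6.8 kcal/mol, while the conductor-like model of acetonitrile gives 7.0 kcal/mol, so that 0.2 kcal/mol lies between the two, inside the margin; without the 1.8 kcal/mol of the rule the gap is 2.0 kcal/mol.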